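Two bonds have to be made in `C=CC[N+:6](=[CH2:1])[O-:5].CCO[C:7]#[CH:2]>>C=CC[N:6]1[CH2:1][C:7](OCC)=[CH:2][O:5]1`: C1-C7 and O5-C2. None has to be broken outright: C1-N6 drops to a single bond, and C7-C2, a triple bond, becomes a double bond.

As drawn, from left to right, this step is a 1,3-dipolar cycloaddition of a nitrone to an alkyne.

What is the nitrone? It is `C=CC[N+:6](=[CH2:1])[O-:5]`, whose nitrogen N6 carries three groups: the methylene carbon C1, joined by a double bond; the oxygen O5, joined by a single bond; and an allyl group. N6 bears the formal positive charge and O5 the formal negative charge. The carbon-carbon double bond of the allyl group stands unchanged in the product.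

What is the alkyne? It is `[CH:2]#[C:7]OCC`, with the triple bond between C7 and C2. C7 carries an ethoxy group through its oxygen, and C2 carries one hydrogen.

Which end meets which? C1 meets C7, the carbon with the ethoxy group, and O5 meets C2, the carbon with the hydrogen. At the saddle point the reacting atoms form a ring of five atoms.

What is new in the product, `C=CC[N:6]1[CH2:1][C:7](OCC)=[CH:2][O:5]1`? A ring of five atoms closes through the new bonds C1-C7 and O5-C2. N6 is a neutral ring nitrogen that keeps its allyl group, C1 is a ring methylene, and O5 is a neutral ring oxygen. The double bond C7-C2 carries the ethoxy group on C7 and the hydrogen on C2.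

The geometries come from B3LYP-D3(BJ)/def2-SVP; the barriers, electronic energies in the gas phase, count from the separated molecules. The barrier of this step: 14.3 kcal/mol at B3LYP/def2-SVP; 8.4 kcal/mol at B3LYP-D3(BJ)/def2-SVP; the move, -5.9 kcal/mol. Over 194 steps of the class, computed alike, that change has a median of -7.7 kcal/mol; its middle eight tenths run from -9.1 kcal/mol to -6.1 kcal/mol: this step lies over the upper end of that span. Add the class's median to a barrier at B3LYP/def2-SVP: in eight of ten or more of these steps the sum lay within 1.6 kcal/mol of the barrier at B3LYP-D3(BJ)/def2-SVP; on a next step of the class allow for as much. For this step the sum did not come within the allowance: 6.6 kcal/mol, 1.8 kcal/mol from its barrier at B3LYP-D3(BJ)/def2-SVP.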